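The step first: `[Pd+:3](<-[P:4](c1ccccc1)(c1ccccc1)c1ccccc1)(<-[OH:5][B-:2]([c:6]1ccc(F)cc1)(O)O)[c:1]1ccc(nn1)Oc1cc(ccc1)C=C(C#N)C#N>>[Pd:3](<-[P:4](c1ccccc1)(c1ccccc1)c1ccccc1)([c:1]1ccc(Oc2cccc(c2)C=C(C#N)C#N)nn1)(<-[OH:5][B:2](O)O)[c:6]1ccc(cc1)F`

C6 leaves B2 for Pd3. The step is the transmetalation of an aryl boronate to palladium. I state the source of my numbers now. Energies and coordinates come from a neural network potential named OrbMol v2. I read the metal. Pd3 carries triphenylphosphine through P4. A pyridazine ring sits on Pd3 through C1, and its aryloxy chain ends in a dicyanovinyl group. I read boron. B2 carries three oxygens and the fluorophenyl ring, and O5 links it to Pd3. At the start C6 is bound to B2 and already reaches the fourth site on Pd3. Pd3, O5, B2 and C6 form a four-membered ring.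

The forecaster began from the formal positive charge on Pd3 and the electron-rich boronate tied to it through O5, and judged that the leaning ipso carbon had already paid for much of the approach. The electron-poor pyridazinyl group, with its dicyanovinyl acceptor, seemed to make Pd3 more electrophilic, while the para fluorine withdrew too little to spoil the nucleophilic boronate carbon. The site opposite phosphorus looked reasonably open, and together these points suggested a small barrier. The forecaster then judged the step strongly downhill: a strong palladium-aryl bond replaced a weak contact, charge separation collapsed in the gas phase, and boron became neutral, though loss of the boron-aryl bond and weaker donation from O5 took back part of the gain. An exothermic step from a pre-organized start pointed to a fairly early saddle point that was still clearly bridged, with the forming bond a little beyond its final length and the breaking bond well stretched.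

Now the calculation. Pd3-C6 is 2.29 Å in the first minimum, 2.13 Å at the saddle and 2.03 Å in the second minimum. For the forming bond at the saddle point the guess came to 2.18 Å, 0.05 Å too long. C6-B2 passes from 1.65 Å in the first minimum to 2.00 Å in the transition state. The guess of 1.92 Å for the breaking bond at the transition state ended up 0.08 Å too short. B2-O5 stands at 1.49 Å at the transition state, against 1.58 Å in the first minimum and 1.40 Å in the second minimum. Pd3-P4 goes from 2.26 Å in the first minimum to 2.32 Å at the transition state and to 2.37 Å in the second minimum. Pd3-C1 is 1.97 Å in the first minimum, 1.97 Å at the saddle point and 1.96 Å in the second minimum. At the transition state C6 stands opposite P4, and O5 opposite C1. The angle C1-Pd3-O5 reads 169° at the transition state, against 173° in the first minimum and 170° in the second minimum. I note the origin of these values. The potential imitates ωB97M-V/def2-TZVPD. I turn to energies. Counting starts at the starting minimum, with gas-phase electronic energy, save where noted. I read a barrier of 9.0 kcal/mol in electronic energy. The path was traced from one starting conformer. I also get a free energy barrier of 9.0 kcal/mol at 298 K (low modes after Grimme). The guess of 9.0 kcal/mol for the barrier in electronic energy met the computed value. Counted from the start, the final form is 10.7 kcal/mol lower in electronic energy. The guess for the end minus the start in electronic energy, -18.0 kcal/mol, came out 7.3 kcal/mol too low. I add a return barrier of 19.7 kcal/mol in electronic energy. The free energy of the step at 298 K comes to -10.8 kcal/mol. No further arrangement of the groups round palladium was computed.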